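`C/[N:7]=[CH:6]/[CH-:8][N+:5]#[C:4]c1ccccc1F`

Notes to self, groups as drawn: C4 carries a phenyl ring with a fluorine ortho to the link, and N7 carries a methyl group. The step: `C/[N:7]=[CH:6]/[CH-:8][N+:5]#[C:4]c1ccccc1F>>C[n:7]1[cH:6][cH:8][n:5][c:4]1-c1ccccc1F`. The step drawn here, read from left to right, is a ring closure of a C-imidoyl nitrile ylide to an imidazole.

The reactant is an open chain running N7, C6, C8, N5, C4, with the methyl group and the fluorophenyl ring at its two ends. N7 is double-bonded to C6, and C4 is triple-bonded to N5. The formal charges are plus on N5 and minus on C8. C6 and C8 bear one hydrogen each, and C4 bears none. One bond forms, C4-N7, joining the two ends of the chain. The imidazole ring of the product has five atoms, with the methyl-bearing nitrogen bonded directly to the carbon that holds the fluorophenyl ring. The product carries no formal charge. In a Kekulé drawing of it, C6-N7 drops to a single bond, C8-C6 rises to a double bond, and C4-N5 drops to a double bond.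

The structures are the gas-phase ones throughout, and a solvent model is laid on them in single-point calculations; all barriers rest on electronic energies from B3LYP-D3(BJ)/def2-SVP; every barrier is taken from the reactant at its lowest located minimum. The barrier of this step is 2.3 kcal/mol in the gas phase, 3.5 kcal/mol in a conductor-like polarizable continuum model of toluene, a shift of +1.2 kcal/mol with the change of medium. Across the 64 steps counted in this class, the barrier shifts by a median of +0.5 kcal/mol, in eight of ten steps by +0.2 kcal/mol to +0.8 kcal/mol; this step is one of the counted; it lies above that span. Should a further step of the class come up, its barrier in the gas phase plus 0.5 kcal/mol stands for the one in the conductor-like model of toluene, plus or minus 0.3 kcal/mol, the farthest that the span runs from its median; the margin tells how well the one medium's barrier can stand in for the other's, nothing on the continuum model's accuracy; the margin of this class is larger than half of its median shift (0.3 kcal/mol against 0.5 kcal/mol): in eight of ten counted steps the barrier shifts the same way, by +0.2 kcal/mol at one end and +0.8 kcal/mol at the other. Taking this step as the case, 2.3 kcal/mol plus 0.5 kcal/mol is 2.8 kcal/mol; the barrier computed in the conductor-like model of toluene is 3.5 kcal/mol, so that 0.7 kcal/mol lies between the two, outside the margin; with nothing added the gap would be 1.2 kcal/mol.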